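`c1[cH:10][c:9](-[c:7]2[n:8]([CH2:3]CNc3cccc4ccccc43)cn[cH:1]2)[c:2]2c(ccc[cH:6]2)c1OC`

I start with the rings. A naphthalene and an imidazole, joined by a single bond from C9 to C7. The methoxy group sits on the same naphthalene ring as C9 and C10. N8 on the imidazole bears a chain, and that chain ends in an amine on a second naphthalene. Here is the drawing. `c1[cH:10][c:9](-[c:7]2[n:8]([CH2:3]CNc3cccc4ccccc43)cn[cH:1]2)[c:2]2c(ccc[cH:6]2)c1OC` The moving part is C7-C9. The step is the passage of two joined aromatic rings through a common plane. Next to the axis, C1 bears a hydrogen, N8 bears a methylene carbon, C10 bears a hydrogen and C2 belongs to a fused ring. Going through the plane brings N8 past C10 and C1 past C2. Coordinates and energies rest on OrbMol v2, which is a neural network potential.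

The forecaster judged that each side of the bond had one demanding neighbour: the methylene on N8 for the imidazole and the peri hydrogen H6 for the naphthalene. It reasoned that these two together pushed the rings far out of plane at the minimum, while the splayed substituents of the five-membered ring kept the angle short of a full right angle. It took the passage pairing the nitrogen substituent with H10 and the small H1 with H6 as the favourable one, since the opposite passage drove the methylene into the peri hydrogen. Even there it saw two contacts endured at once, methylene against H10 and H1 against H6. It allowed the bond angles to open, the rings to buckle and the chain to swing out of the plane, with H3 straddling H10, and it counted regained conjugation as a small offset. It treated the methoxy group and the distant amine as spectators and committed to a moderate barrier.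

Now I turn to the calculation. I begin with the geometry. The twist about C7-C9 reads 3° in the transition state, against about 60° at the start and about 55° at the end. The guess for the twist at the start, 73°, lay about 13° too wide. The dihedral angle N8-C7-C9-C2 is 175° at the transition state. Next I check the axis and the angle beside it. C7-C9 reads 1.48 Å at the transition state, against 1.47 Å at the start and 1.47 Å at the end. The angle N8-C7-C9 reads 126° in the transition structure, against 124° at the start and 123° at the end. Then I check the contacts. Where N8 passes C10, the nearest approach is H3···H10 at 1.74 Å. Where C1 passes C2, the nearest approach is H1···H6 at 1.77 Å. Then I go to the energies. Barriers count from the first minimum, in gas-phase electronic energy, where nothing else is named. The step takes a climb of 15.0 kcal/mol in electronic energy to the saddle point. The path was followed from a single initial conformer. On the barrier in electronic energy the forecaster gave 12.5 kcal/mol, which is 2.5 kcal/mol too low. The potential was fitted to ωB97M-V in def2-TZVPD. I also read off a barrier of 16.6 kcal/mol in free energy at 298 K, low modes after Grimme. I note a barrier of 13.4 kcal/mol in electronic energy for the way back. Counted from the start, the final form is 1.6 kcal/mol higher in electronic energy. In free energy at 298 K the end lies at 1.3 kcal/mol against the start. The passage with N8 facing C2 was not computed.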